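`N#C[C:6]#[N+:9][O-:2].C[C:1]1=[CH:4]CCC1=O>>C[C@@:1]12C(=O)CC[C@@H:4]1[C:6](C#N)=[N:9][O:2]2`

`N#C[C:6]#[N+:9][O-:2].COC(=O)[C:1]1=[CH:4]CCC1=O>>COC(=O)[C@@:1]12C(=O)CC[C@@H:4]1[C:6](C#N)=[N:9][O:2]2`

One class holds both reactions shown: taken from left to right as drawn, either one is a 1,3-dipolar cycloaddition of a nitrile oxide to an alkene.

Same in both: the nitrile oxide `N#C[C:6]#[N+:9][O-:2]`, with its chain of C6, N9 and O2 and a cyano group on C6, and a five-membered ring ketone with the ring double bond C4-C1, where C1 is the ring atom joined to the carbonyl carbon. Note to self: each left-hand side is two separate molecules, each right-hand side one. In the methyl member the ring partner is `C[C:1]1=[CH:4]CCC1=O` and the product is `C[C@@:1]12C(=O)CC[C@@H:4]1[C:6](C#N)=[N:9][O:2]2`. In the methoxycarbonyl member the ring partner is `COC(=O)[C:1]1=[CH:4]CCC1=O` and the product is `COC(=O)[C@@:1]12C(=O)CC[C@@H:4]1[C:6](C#N)=[N:9][O:2]2`.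

Two bonds are new on the right-hand side, the same two in both members: C6-C4 forms and O2-C1 forms. A new five-membered ring of C1, O2, N9, C6 and C4 closes, fused to the old ring along C4-C1. Gone from the left-hand side: the ring double bond, as C4-C1 drops to a single bond, and the triple bond between C6 and N9, drawn as a double bond on the right. N9 carries a positive and O2 a negative formal charge on the left; both are neutral on the right.

The one changed group is the one on C1: methyl in the methyl member, methoxycarbonyl in the methoxycarbonyl member. On both sides it sits directly on C1, an atom whose bonds change: on the left on a carbon of the ring double bond, on the right on a ring-fusion carbon that also carries O2. The bond C6-C4 ends at C4, the neighbour of C1.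

At neither level is a structure relaxed again: reactants and products stand as optimised at B3LYP-D3(BJ)/def2-SVP; one definition serves both members: right-hand side less left-hand side, taken between the separate, relaxed molecules of the two sides; reaction energies are ranked with their signs, the more negative being the lower, and not ranked at 1.0 kcal/mol or less apart; only the level changes; the reaction energies stay electronic and in the gas phase.

At B3LYP-D3(BJ)/def2-SVP the reaction energy of the methyl member is -36.4 kcal/mol and that of the methoxycarbonyl member -33.9 kcal/mol: the methyl member is lower in reaction energy by 2.5 kcal/mol.

At ωB97M-V/def2-TZVP the methyl member shows a reaction energy of -46.8 kcal/mol, the methoxycarbonyl member one of -44.8 kcal/mol; the methyl member's reaction energy is the lower of the two, by 2.0 kcal/mol.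

On paper, the methoxycarbonyl member's reaction forwards and the methyl member's backwards add up to an exchange, whose energy is the methoxycarbonyl member's reaction energy less the methyl member's.

As the level changes, the methyl member's reaction energy shifts by -10.4 kcal/mol, the methoxycarbonyl member's by -10.9 kcal/mol; with its sign, the difference is +2.5 kcal/mol before and +2.0 kcal/mol after the change, 0.5 kcal/mol apart.

The count for this class covers 865 pairs built from 961 reactions: a reaction energy shifts by 7.1 kcal/mol in the median, a difference by 0.5 kcal/mol (sizes only); eight in ten differences change by 1.1 kcal/mol at most; 624 pairs can be ranked at B3LYP-D3(BJ)/def2-SVP, and at ωB97M-V/def2-TZVP the ranking is unchanged in 542, reversed in none and lost, as too close, in 82; that count includes this pair.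

On a further pair from this class, the difference at B3LYP-D3(BJ)/def2-SVP is kept as the estimate at ωB97M-V/def2-TZVP, with 1.1 kcal/mol either way covering eight cases out of ten; in 542 of the 624 ranked pairs the lower member stays the same; for a single reaction energy the median shift is 7.1 kcal/mol, two times the difference's 0.5 kcal/mol or more; whether either level is right in itself, these counts do not say.

For this pair the rule is off by 0.5 kcal/mol, a miss within the 1.1 kcal/mol that covers eight pairs in ten; at B3LYP-D3(BJ)/def2-SVP as at ωB97M-V/def2-TZVP, the lower reaction energy belongs to the methyl member.

How often such an estimate holds was counted on some computed cases of the class; for further cases it may hold less often.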